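Which groups sit on the reacting atoms of `C=[CH:6][C:8](C)(OC[CH:1]=[O:7])[OH:3]>>C=[CH:6][CH:1](CO[C:8](C)=[O:3])[OH:7]`? C8 carries a methyl group, a vinyl group joined through C6, the hydroxyl group made of O3 and H3, and an ether oxygen. From that ether oxygen a methylene carbon leads to C1, the carbon of the aldehyde group, whose oxygen is O7. The class of this step gathers steps that start from one molecule, drawn from two public data sets and recomputed alike, in each of which, as here, a carbon-carbon bond forms, a hydrogen-oxygen bond forms, a carbon-carbon bond breaks, a hydrogen-oxygen bond breaks, a carbon-oxygen single bond becomes a double bond and a carbon-oxygen double bond becomes a single bond. Of a structure only the changing bonds, and which of them have an atom in common, decide on membership; 10 non-hydrogen atoms is the largest member's size.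

Which bonds change, and between which atoms? The vinyl group passes from C8 to the aldehyde carbon: C8-C6 breaks and C1-C6 forms. In the same step H3 passes from O3 to O7: O3-H3 breaks and O7-H3 forms. C8-O3 rises to a double bond, and C1-O7 drops to a single bond. At the saddle point the reacting atoms C1, C6, C8, O3, H3 and O7 form a ring of six atoms.

What is new in the product? The molecule `C=[CH:6][CH:1]([OH:7])CO[C:8](C)=[O:3]` is an ester, with C8 now the carbonyl carbon, bearing the methyl group, the double-bonded O3 and the ether oxygen. C1 now bears the vinyl group, a hydroxyl group made of O7 and the former H3, the methylene carbon and its own hydrogen.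

Counted from the minimum at the reactant end of the path: electronic energies, gas phase, geometries from B3LYP-D3(BJ)/def2-SVP throughout. At B3LYP-D3(BJ)/def2-SVP this step's barrier is 41.9 kcal/mol, at ωB97M-V/def2-TZVP 47.3 kcal/mol: a move by +5.4 kcal/mol. In its class, 178 steps computed alike, the same change comes to +4.3 kcal/mol in the median and to between +1.9 kcal/mol and +7.0 kcal/mol in eight of ten: this step lies inside that span. Take the barrier at B3LYP-D3(BJ)/def2-SVP of a next step computed alike and add the median of its class; the barrier at ωB97M-V/def2-TZVP should lie within 2.7 kcal/mol of that: eight of ten or more of the counted steps lay inside. If nothing is added, this step's barrier at B3LYP-D3(BJ)/def2-SVP is 5.4 kcal/mol off the one at ωB97M-V/def2-TZVP; the sum with the median, 46.2 kcal/mol, is 1.1 kcal/mol off, within the allowance. The 178 steps counted include this step.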